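`C[CH:1]=[N+:9]=[N-:8].CCS(=O)(=O)[C:5]#[N:7]`

Start with the ring of five reacting atoms at the saddle point of this step, C1, N9, N8, N7 and C5, and keep the reaction as drawn in front of you: `C[CH:1]=[N+:9]=[N-:8].CCS(=O)(=O)[C:5]#[N:7]>>CCS(=O)(=O)[C:5]1=[N:7][N:8]=[N:9][C@H:1]1C`. As drawn, from left to right, this step is a 1,3-dipolar cycloaddition of a diazo compound to a nitrile.

What are you looking at on the left? The diazo compound is `C[CH:1]=[N+:9]=[N-:8]`, a chain of three reacting atoms, C1, N9 and N8, with a formal positive charge on N9 and a formal negative charge on N8. Besides N9, C1 carries one hydrogen and a methyl group. And the other molecule? The nitrile is `CCS(=O)(=O)[C:5]#[N:7]`, with C5 joined to N7 by a triple bond. N7 is a terminal atom and carries nothing further. C5 carries an ethylsulfonyl group, whose sulfur atom holds two oxygens by double bonds and an ethyl group as well.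

Which bonds have to change? Read them off the labels, and you find two new bonds. C1-C5 forms between the diazo carbon and the nitrile carbon. N8-N7 forms between the end nitrogen of the diazo unit and the nitrile nitrogen. With these two bonds a ring closes, and you see it in the product, `CCS(=O)(=O)C1=NN=N[C@H]1C`.

What happens to the bonds already there? C1-N9 is a double bond on the left and drops to a single bond in the product. C5-N7 is a triple bond on the left and a double bond on the right. N9-N8 is drawn as a double bond on both sides, and the product carries no formal charges. Nothing breaks as drawn: every atom of the two reactants ends up in the one product.

And what do the reacting atoms bear at the end? The hydrogen and the methyl group stay on C1, which is drawn with a defined configuration. The ethylsulfonyl group stays on C5. The new bond C1-C5 therefore links the carbon with the methyl group to the carbon with the ethylsulfonyl group.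

Now, how far along its path does the saddle point of this step lie?

How far a bond has come means the share that it has made of its change in Wiberg bond order between the path's two ends; energies are electronic, at B3LYP-D3(BJ)/def2-SVP, in the gas phase, counted from the complex of the two partners. 3.8 kcal/mol is the barrier, -18.2 kcal/mol the reaction energy. The saddle point has C1-C5 at 2.03 Å (bond order 0.39) and N8-N7 at 2.59 Å (bond order 0.17). On the mean the two forming bonds have come 26% of their way at the saddle point; the 53 steps of its class computed alike show a median of 33%, eight of ten between 28% and 37%: this step lies under the lower end of that span. Up to a reaction energy of -10.0 kcal/mol, their median, these steps make up the more downhill half, with saddle points at a median of 31%; the other half at 36%: in this class the bonds have come less far at the saddle points of the more downhill steps; this step is of the more downhill half. Over 154 classes computed alike the classes' saddle points lie at a median of 26% in the most downhill third of the classes, by their median reaction energies (-108.0 kcal/mol to -35.0 kcal/mol), of 39% in the middle third and of 51% in the third at the uphill end (-10.0 kcal/mol to +38.3 kcal/mol); this step's class, at -10.0 kcal/mol, stands in the last third; for related steps textbooks know this direction, the more downhill the earlier the saddle point, as the Hammond postulate. In 55 of every 100 steps of this step's class the bond that stands in C1-C5's place is further along at the saddle point than the one in N8-N7's, in 0 the other way round; in 45 the two are level or no call can be made; in this step C1-C5 is the further along. In this step's class the bonds have come within 5 points of the class's median in eight of ten or more of the steps: so much to allow for on a next step of the class; less far the more downhill that next step is.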